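In the reaction as drawn, `C/[CH:9]=[CH:8]/Br.Clc1ccc([C:7](=[O:6])[O:2][OH:5])cc1>>C[C@@H:9]1[C@@H:8](Br)[O:5]1.Clc1ccc([C:7]([OH:6])=[O:2])cc1`, the bonds C9-O5, C8-O5 and H5-O6 have to form, and O5-H5 and O5-O2 have to break. As drawn, from left to right, this step is an epoxidation of an alkene by a peracid (the Prilezhaev reaction).

Read from the structures, O5 starts out bonded to O2 and H5 and ends bonded to C8 and C9. The alkene carbon C8 bears the bromine, and C9 bears the methyl group. H5 moves to O6, the oxygen drawn as the carbonyl oxygen on C7. In the drawing, O2-C7 rises to a double bond, C7-O6 drops to a single bond, and C9-C8 drops to a single bond. The product `C[C@H]1O[C@@H]1Br` contains a three-membered ring. The other product, `O=C(O)c1ccc(Cl)cc1`, is the acid left behind, its chlorine-bearing ring untouched.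

Several things are open at this point. How high does the saddle point of this step stand? Is that height one number, or does it shift with the level of theory applied to the same structures? What does a continuum medium do to it? And where does the step end in energy?

Any quoted height carries a convention, and this discussion fixes one. Unless something else is named, barriers are counted from the separated molecules and given in electronic energy, in the gas phase, at ωB97M-V/def2-TZVP//B3LYP-D3(BJ)/def2-SVP. The saddle point of this step carries a barrier of 25.0 kcal/mol at ωB97M-V/def2-TZVP//B3LYP-D3(BJ)/def2-SVP in the gas phase, in electronic energy, above the separated molecules.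

That figure is one of several for the same saddle point. The next comparison keeps the geometries and replaces the energy evaluation. In the calculation, one set of structures, the saddle point and the minima on both sides as optimised at B3LYP-D3(BJ)/def2-SVP, gives a barrier in electronic energy above the separated molecules in the gas phase of 13.6 kcal/mol at B3LYP-D3(BJ)/def2-SVP, 12.3 kcal/mol at B3LYP-D3(BJ)/6-31G(d), 26.9 kcal/mol at M06-2X/6-31G(d), 18.4 kcal/mol at PBE0-D3(BJ)/def2-TZVP and 25.0 kcal/mol at ωB97M-V/def2-TZVP. These values can also be read as shifts from the level of the geometries. Starting from that level, in electronic energy in the gas phase, the change from B3LYP-D3(BJ)/def2-SVP to B3LYP-D3(BJ)/6-31G(d)//B3LYP-D3(BJ)/def2-SVP lowers the barrier, counted from the separated molecules, by 1.3 kcal/mol. In the second comparison on those structures, in electronic energy in the gas phase, the change from B3LYP-D3(BJ)/def2-SVP to M06-2X/6-31G(d)//B3LYP-D3(BJ)/def2-SVP raises the barrier, counted from the separated molecules, by 13.3 kcal/mol. In the third, in electronic energy in the gas phase, the change from B3LYP-D3(BJ)/def2-SVP to PBE0-D3(BJ)/def2-TZVP//B3LYP-D3(BJ)/def2-SVP raises the barrier, counted from the separated molecules, by 4.8 kcal/mol.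

The medium comes next, with two solvents, each in two continuum models. For the first solvent, the barrier, counted from the separated molecules, falls by 1.9 kcal/mol on the way from the gas phase into a conductor-like polarizable continuum model of acetonitrile, at B3LYP-D3(BJ)/def2-SVP, in electronic energy. With its second model, the barrier, counted from the separated molecules, falls by 1.1 kcal/mol on the way from the gas phase into the SMD (solvation model based on density) continuum model of acetonitrile, at B3LYP-D3(BJ)/def2-SVP, in electronic energy. For the other solvent, the barrier, counted from the separated molecules, moves by 0.9 kcal/mol on the way from the gas phase into a conductor-like polarizable continuum model of toluene, at B3LYP-D3(BJ)/def2-SVP, in electronic energy: the two values count as about the same. With its second model, the barrier, counted from the separated molecules, moves by 0.1 kcal/mol on the way from the gas phase into the SMD (solvation model based on density) continuum model of toluene, at B3LYP-D3(BJ)/def2-SVP, in electronic energy: the two values count as about the same.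

The last question concerns the end of the path, and the minima on both sides of the saddle point. The step shows a reaction energy of -55.7 kcal/mol at B3LYP-D3(BJ)/def2-SVP in the gas phase, in electronic energy, between the minima at the two ends of the path. The step has a reaction energy of -55.9 kcal/mol at ωB97M-V/def2-TZVP//B3LYP-D3(BJ)/def2-SVP in the gas phase, in electronic energy, between the minima at the two ends of the path.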